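What did the forecaster have in front of it, and what was missing? It had the two drawn structures, `C[CH:5]([C:2](N)=O)/[C:9](N)=[N:1]/O` and `C/[CH:5]=[C:9](/N)[N:1](O)[C:2](N)=O`, the list of bonds that change, and the method that was going to be used. It had no energy, no distance and no bond order.

The drawings alone say this much. C2 is the carbon of the primary amide group and hangs on C5 in the reactant. In the product it hangs on N1, the nitrogen that bears the hydroxyl group. N1-C2 forms and C2-C5 breaks. C9, which carries an amino group, lies between C5 and N1. C9-C5 rises to a double bond. N1-C9 drops to a single bond. No atom leaves and none arrives.

How did the forecaster get from there to a barrier? The forecaster reasoned that C2 would have to be partly bonded to C5 and N1 at once in a small ring with poor orbital overlap, so the climb should be costly. It thought that the carbonyl group on C2 could take up electron density from the developing bonds. The forecaster pictured the shift as an attack of N1 on C2 with C5 leaving. It expected the oxygen on N1 to make the nitrogen lone pair less available, and it expected the amino group on C9 to make carbanion-like character at C5 more tolerable. The forecaster judged the product to be reasonably stable, so the transition state should lie in the middle of the path. For the distances, the forecaster expected a stretched C2-C5 contact. It reasoned that N1-C2 should be the shorter of the two, since nitrogen was thought to be the smaller atom and the attack should have gone some way.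

Which question can be settled from geometry alone? The distances around C2. At the saddle point the reacting atoms form a ring of four atoms. The optimised structure there has N1-C2 at 1.53 Å at the transition state. The forecast of 1.98 Å for N1-C2 came out 0.45 Å too long. For scale, the same bond ends as N1-C2 at 1.41 Å at the product end of the path. What of the bond that is given up? It starts as C2-C5 at 1.54 Å at the reactant end of the path, and at the top of the path the calculation finds C2-C5 at 2.21 Å at the transition state. On this second distance, the forecast of 2.10 Å for C2-C5 came out 0.11 Å too short, which counts as a hit.

How high is the climb? A convention has to be fixed to answer that: barriers are counted from the minimum at the reactant end of the path; unless something else is named they are given in electronic energy, in the gas phase, at B3LYP-D3(BJ)/def2-SVP. For this shift the calculation gives a barrier in electronic energy above the minimum at the reactant end of the path at B3LYP-D3(BJ)/def2-SVP in the gas phase that comes to 64.0 kcal/mol. The blind forecast of 44.0 kcal/mol for the barrier in electronic energy above the minimum at the reactant end of the path at B3LYP-D3(BJ)/def2-SVP in the gas phase came out 20.0 kcal/mol too low.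

Where on the path does the saddle point lie? Lengths are a poor ruler for that, and bond orders are needed; bond orders are Wiberg bond orders in the IAO basis and charges are IAO charges. For the new bond, N1-C2 has covered 73% of the way to its product bond order at the transition state. For the old one, C2-C5 has covered 63% of the way to its product bond order. Across both, the two forming and breaking bonds have made 68% of their change in bond order on average. As to the position, the blind forecast that the transition state would be central does not hold: this is a late transition state.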